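What did the forecaster have in front of it at first sight? Only the structures: `[CH2:3]=[O+:4][O-:7].COC(=O)[C:8](NC(C)=O)=[CH2:2]>>COC(=O)[C@@:8]1(NC(C)=O)[CH2:3][O:4][O:7][CH2:2]1`. As drawn, from left to right, this step is a 1,3-dipolar cycloaddition of a carbonyl oxide to an alkene. Partner A is `[CH2:3]=[O+:4][O-:7]`, which bears C3, O4 and O7, and partner B is `[CH2:2]=[C:8](NC(C)=O)C(=O)OC`, which bears C2 and C8. As drawn, C3-C8 and O7-C2 form, and the product holds a five-membered ring with C8 as a quaternary carbon.

The forecaster pictured partner A as a high-energy dipole with a very small gap between its frontier orbitals. It reasoned that addition to an alkene should carry a small electronic cost. The entropy lost on joining two molecules would then make up the main part of the free-energy barrier. The forecaster reasoned that the ester group would make C2 electrophilic. It expected the nucleophilic oxygen O7 to lead the attack on C2. C3-C8 should trail, because it would have to build a quaternary carbon next to two large substituents. The forecaster expected O7-C2 to be the shorter distance at the transition state and C3-C8 the longer. It reasoned that a strongly exergonic step with a low barrier should pass through an early transition state.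

Each of those claims needs a number, and each number needs a stated basis. What is the basis for the energies? The level is ωB97M-V/def2-TZVP//B3LYP-D3(BJ)/def2-SVP in the gas phase and the energies are given in free energy (low modes after Grimme, 1 atm), unless something else is named; a barrier is counted from the separated molecules.

How high is the climb? The calculation gives a barrier in free energy (low modes after Grimme, 1 atm) above the separated molecules at ωB97M-V/def2-TZVP//B3LYP-D3(BJ)/def2-SVP in the gas phase that comes to 12.5 kcal/mol. The blind forecast of 13.0 kcal/mol for the barrier in free energy (low modes after Grimme, 1 atm) above the separated molecules at ωB97M-V/def2-TZVP//B3LYP-D3(BJ)/def2-SVP in the gas phase came out 0.5 kcal/mol too high, which counts as a hit. And what does the whole step release or cost? It comes with a reaction energy of -44.6 kcal/mol in free energy (low modes after Grimme, 1 atm) between the separate, relaxed molecules of the two sides at ωB97M-V/def2-TZVP//B3LYP-D3(BJ)/def2-SVP in the gas phase.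

A barrier says nothing yet about geometry, so the contacts have to be checked one at a time. The optimised structure has a C3-C8 distance of 2.51 Å at the transition state. The forecast of 2.45 Å for C3-C8 came out 0.06 Å too short, which counts as a hit. Now the contact between oxygen and carbon: here the structure has an O7-C2 distance of 2.21 Å. The forecast of 2.02 Å for O7-C2 came out 0.19 Å too short. What do the same bonds measure in the ring? The path ends with a C3-C8 distance of 1.56 Å at the product end of the path and an O7-C2 distance of 1.42 Å.

What does it cost to bring each partner into its shape at the transition state? The electronic distortion energy of partner A at B3LYP-D3(BJ)/def2-SVP in the gas phase, 3.2 kcal/mol, and that of partner B, 2.2 kcal/mol, are about the same. Against that cost stands an electronic interaction energy of -10.9 kcal/mol between the two distorted partners at the transition state at B3LYP-D3(BJ)/def2-SVP in the gas phase.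

Distances and energies leave the bonding itself open. For that question, bond orders are Wiberg bond orders in the IAO basis and charges are IAO charges, at B3LYP-D3(BJ)/def2-SVP. Does charge pass between the partners? The transition state carries a net charge of 0.00 e on partner A at the transition state and a net charge of 0.00 e on partner B at the transition state. What of the contacts themselves? The structure shows a C3-C8 bond order of 0.17 at the transition state and an O7-C2 bond order of 0.26. Two drawn double bonds also come into question, and for these the structure shows a C3-O4 bond order of 1.44 and a C8-C2 bond order of 1.54.

How far have the forming bonds come along the path? C3-C8 stands at 18% of its change in bond order, and O7-C2 stands at 26% of its change in bond order. The two forming bonds have made 22% of their change in bond order on average. The same structure has a synchronicity of 0.83 at the transition state. That leaves the look of the transition state. The blind forecast that the transition state would be early holds: the transition state is early.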